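`[CH:2]#[N+:3][NH-:1].C/[CH:5]=[CH:9]\CC#N`

Which groups sit on the atoms that react? The alkene carries a methyl group on C5 and a cyanomethyl group on C9, and each of these two carbons keeps one hydrogen. In the other partner, C2 and N1 each bear one hydrogen, while N3 between them bears none and carries the formal positive charge. The step as drawn is `[CH:2]#[N+:3][NH-:1].C/[CH:5]=[CH:9]\CC#N>>C[C@@H:5]1[CH:2]=[N:3][NH:1][C@@H:9]1CC#N`.

The step drawn here, read from left to right, is a 1,3-dipolar cycloaddition of a nitrile imine to an alkene.

What changes in the drawing? Two bonds form, C2-C5 and N1-C9. The C5-C9 bond drops to a single bond. The product holds a ring of five atoms.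

How high should the climb be? The forecaster reasoned that neither substituent is conjugated with the alkene. It expected the bending of the nitrile imine away from linearity to be the main part of the barrier. The two substituents on the same side of the alkene should add a further cost.

What should the step release? The forecaster reasoned that a carbon-nitrogen triple bond and a carbon-carbon double bond would be traded for two new single bonds and a carbon-nitrogen double bond. It expected the dipole to be consumed and its charge separation relieved, with a negative reaction energy as the outcome.

Now the energies themselves: what follows is electronic energy at ωB97M-V/def2-TZVP on geometries from B3LYP-D3(BJ)/def2-SVP in the gas phase, with each barrier counted from the separated molecules, wherever nothing else is named. The calculation finds a 7.2 kcal/mol barrier in electronic energy above the separated molecules at ωB97M-V/def2-TZVP//B3LYP-D3(BJ)/def2-SVP in the gas phase. On the height of the climb, the blind forecast of 11.5 kcal/mol for the barrier in electronic energy above the separated molecules at ωB97M-V/def2-TZVP//B3LYP-D3(BJ)/def2-SVP in the gas phase came out 4.3 kcal/mol too high.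

Where else can the count begin? The two partners can first settle into a complex, and that minimum gives a 13.2 kcal/mol barrier in electronic energy above the complex of the two partners at ωB97M-V/def2-TZVP//B3LYP-D3(BJ)/def2-SVP in the gas phase.

What do other levels make of the same structures? On the geometries optimised at B3LYP-D3(BJ)/def2-SVP, the saddle point's and those of the minima on both sides, the barrier in electronic energy above the separated molecules in the gas phase comes to 3.3 kcal/mol at B3LYP-D3(BJ)/def2-SVP, 5.5 kcal/mol at M06-2X/6-311+G(d,p), 9.1 kcal/mol at ωB97X-D/def2-TZVP and 7.2 kcal/mol at ωB97M-V/def2-TZVP. Two of these steps can also be stated as shifts. Going from B3LYP-D3(BJ)/def2-SVP to M06-2X/6-311+G(d,p)//B3LYP-D3(BJ)/def2-SVP, in electronic energy in the gas phase, raises the barrier, counted from the separated molecules, by 2.2 kcal/mol. In the same way, going from B3LYP-D3(BJ)/def2-SVP to ωB97X-D/def2-TZVP//B3LYP-D3(BJ)/def2-SVP, in electronic energy in the gas phase, raises the barrier, counted from the separated molecules, by 5.8 kcal/mol.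

What does a surrounding continuum do? For toluene, at B3LYP-D3(BJ)/def2-SVP, in electronic energy, a conductor-like polarizable continuum model of toluene in place of the gas phase raises the barrier, counted from the separated molecules, by 2.1 kcal/mol, and at B3LYP-D3(BJ)/def2-SVP, in electronic energy, the SMD (solvation model based on density) continuum model of toluene in place of the gas phase raises the barrier, counted from the separated molecules, by 1.4 kcal/mol. For acetonitrile, at B3LYP-D3(BJ)/def2-SVP, in electronic energy, a conductor-like polarizable continuum model of acetonitrile in place of the gas phase raises the barrier, counted from the separated molecules, by 3.8 kcal/mol, and at B3LYP-D3(BJ)/def2-SVP, in electronic energy, the SMD (solvation model based on density) continuum model of acetonitrile in place of the gas phase raises the barrier, counted from the separated molecules, by 3.0 kcal/mol.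

Where does the step lead? The calculation has a reaction energy that comes to -69.1 kcal/mol in electronic energy between the separate, relaxed molecules of the two sides at ωB97M-V/def2-TZVP//B3LYP-D3(BJ)/def2-SVP in the gas phase. The blind forecast of -52.0 kcal/mol for the reaction energy in electronic energy between the separate, relaxed molecules of the two sides at ωB97M-V/def2-TZVP//B3LYP-D3(BJ)/def2-SVP in the gas phase came out 17.1 kcal/mol too high. The path itself shows a reaction energy that comes to -61.2 kcal/mol in electronic energy between the minima at the two ends of the path at ωB97M-V/def2-TZVP//B3LYP-D3(BJ)/def2-SVP in the gas phase. The geometry's own level gives a reaction energy that comes to -54.2 kcal/mol in electronic energy between the minima at the two ends of the path at B3LYP-D3(BJ)/def2-SVP in the gas phase.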